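We start with what the forecaster could see: the structures on the board and the bonds that change, and nothing of what the calculation returned. Here is the step as drawn: `N#CC[N:6]=[N+:4]=[N-:5].Clc1ccccc1C[C:9]#[CH:2]>>N#CC[n:6]1[n:4][n:5][cH:2][c:9]1Cc1ccccc1Cl`. As drawn, from left to right, this step is a 1,3-dipolar cycloaddition of an azide to an alkyne. Partner A is `N#CC[N:6]=[N+:4]=[N-:5]`, which bears N4, N5 and N6, and partner B is `[CH:2]#[C:9]Cc1ccccc1Cl`, which bears C2 and C9.

Let us read the drawing slowly. In partner A the chain of nitrogens runs N6, N4, N5, and N6 carries a methylene that bears the cyano group. In partner B the triple bond joins C9 to C2. C2 is the terminal carbon with its hydrogen, and C9 carries a methylene attached to a benzene ring with a chlorine on the neighbouring ring carbon. Two bonds form, N6-C9 and N5-C2, and in the drawn product they close a ring of five atoms: N6, N4, N5, C2 and C9. So the substituted nitrogen lands on the substituted carbon, and the terminal nitrogen lands on the terminal carbon.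

The forecaster reasoned that the cyano group would pull electron density out of the azide. It judged that neither partner was strongly activated. From these two points it concluded what the barrier above the complex would be. The forecaster mistook the terminal nitrogen for the more nucleophilic end, which in an azide is the substituted nitrogen, and reasoned that N5-C2 joined the supposedly more nucleophilic nitrogen to the unsubstituted carbon. That contact should be the shorter of the two, and N6-C9 should be the longer as the link between two substituted atoms. The forecaster pictured both contacts as distant from final ring bonds yet inside van der Waals contact, and it concluded that the transition state would be central.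

Now to the calculation. The path runs in one stage, and the saddle point carries a single imaginary frequency of 408i cm-1. We take the two contacts one at a time. The optimised structure has an N6-C9 distance of 2.26 Å at the transition state. The forecast of 2.30 Å for N6-C9 turned out 0.04 Å too long, which counts as a hit. Across the other gap sits an N5-C2 distance of 2.14 Å. The forecast of 2.15 Å for N5-C2 turned out 0.01 Å too long, which counts as a hit. For scale, we write beside these an N6-C9 distance of 1.36 Å at the product end of the path and an N5-C2 distance of 1.36 Å.

We want a second gauge beside distance. Bond orders are Wiberg bond orders in the IAO basis and charges are IAO charges, at B3LYP-D3(BJ)/def2-SVP. So how far have the new bonds come? The computed structure has an N6-C9 bond order of 0.24 at the transition state and an N5-C2 bond order of 0.32. N6-C9 stands at 19% of its change in bond order, and N5-C2 stands at 23% of its change in bond order. The two forming bonds have made 21% of their change in bond order on average. On the bonds already present in the partners, the same structure has an N6-N4 bond order of 1.42, an N4-N5 bond order of 2.13 and a C9-C2 bond order of 2.54. The imaginary mode gives its own account: of the stretching of the two forming bonds in the imaginary mode, N5-C2 makes up 66%. On the look of the transition state as a whole, the blind forecast that the transition state would be central does not hold: this is an early transition state. At the transition state, N5-C2 and N6-C9 are about equally far along.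

We turn to energy. What follows is free energy (harmonic, 1 M) at ωB97M-V/def2-TZVP on geometries from B3LYP-D3(BJ)/def2-SVP in the gas phase, with each barrier counted from the complex of the two partners, wherever nothing else is named. Reaching the saddle-point shape, partner A asks for 19.0 kcal/mol of electronic energy to distort partner A into its transition-state shape at B3LYP-D3(BJ)/def2-SVP in the gas phase. Partner B asks for 8.3 kcal/mol of electronic energy to distort partner B into its transition-state shape at B3LYP-D3(BJ)/def2-SVP in the gas phase. Set against these costs is an electronic interaction energy of -14.2 kcal/mol between the two distorted partners at the transition state at B3LYP-D3(BJ)/def2-SVP in the gas phase. The 19.0 kcal/mol of electronic energy to distort partner A, the 8.3 kcal/mol of electronic energy to distort partner B and the electronic interaction energy of -14.2 kcal/mol between them add up to the barrier of 13.1 kcal/mol in electronic energy above the separated molecules at B3LYP-D3(BJ)/def2-SVP in the gas phase. The step as a whole comes with a reaction energy that comes to -62.9 kcal/mol in free energy (harmonic, 1 M) between the minima at the two ends of the path at ωB97M-V/def2-TZVP//B3LYP-D3(BJ)/def2-SVP in the gas phase. That leaves the climb itself, where the calculation gives a barrier of 24.5 kcal/mol in free energy (harmonic, 1 M) above the complex of the two partners at ωB97M-V/def2-TZVP//B3LYP-D3(BJ)/def2-SVP in the gas phase. The blind forecast of 28.5 kcal/mol for the barrier in free energy (harmonic, 1 M) above the complex of the two partners at ωB97M-V/def2-TZVP//B3LYP-D3(BJ)/def2-SVP in the gas phase turned out 4.0 kcal/mol too high.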